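How much does the barrier of this step depend on the kind of calculation, and what do I allow for on the next one of its class? Look first at the groups on the reacting atoms in the drawing, `N#[C:5][O:4]N[CH:8]=[O:2]>>N#[C:5][O:2][CH:8]1N[O:4]1`. Two carbon-oxygen bonds form, a carbon-oxygen bond breaks and a carbon-oxygen double bond becomes a single bond: this pattern the step shares with the other members of its class, steps that start from one molecule, all from two public data sets, all recomputed alike. For the class it counts which bonds change and which of them share an atom, nothing else in the molecule; no member has more than 10 non-hydrogen atoms.

The reactant is one open chain. C5 is the carbon of the cyano group, and its single neighbour outside that group is O4. O4 links C5 to a nitrogen that carries one hydrogen. That nitrogen is joined to C8, the carbon of a formyl group, and C8 bears a hydrogen and the double bond to O2. O2 is a terminal oxygen, four bonds from C5 along the chain.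

The cyano group changes oxygen: O4-C5 breaks and C5-O2 forms. C8-O4 forms in the same step, and C8-O2 drops to a single bond. At the saddle point the reacting atoms C8, O4, C5 and O2 form a ring of four atoms.

The product holds a new three-membered ring of C8, the nitrogen and O4. On C8, outside that ring, stands O2, which now bears the cyano group.

Counted from the minimum at the reactant end of the path: electronic energies, gas phase, geometries from B3LYP-D3(BJ)/def2-SVP throughout. 84.7 kcal/mol at M06-2X/def2-TZVP, 82.0 kcal/mol at ωB97M-V/def2-TZVP: this step's barrier moves by -2.7 kcal/mol between the two. Of its class 72 steps are computed alike: for them that move has a median of -3.0 kcal/mol, and eight of ten lie between -3.9 kcal/mol and -2.4 kcal/mol: this step lies inside that span. The barrier at ωB97M-V/def2-TZVP of a next step computed alike is estimated by its barrier at M06-2X/def2-TZVP with the class's median added, give or take 0.9 kcal/mol: of the steps counted, eight of ten or more bear that out. Left as it stands, this step's 84.7 kcal/mol at M06-2X/def2-TZVP lies 2.7 kcal/mol from its barrier at ωB97M-V/def2-TZVP; the class's median added gives a sum of 81.7 kcal/mol, 0.3 kcal/mol away: within the allowance. This step belongs to the 72 steps counted.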